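In `CC[C:9](C(=[OH+])[C:3](C)=[CH2:8])=[CH2:2]>>CC[C:9]1=C(O)[C+:3](C)[CH2:8][CH2:2]1`, the carbon that carries the protonated oxygen stands between C9 and C3. C9 bears an ethyl group and a double bond to the methylene end C2; C3 bears a methyl group and a double bond to the methylene end C8. As drawn, from left to right, this step is a Nazarov cyclisation. The two methylene ends are the atoms that join: C8-C2 forms. C8-C3 drops to a single bond, and C9-C2 drops to a single bond. On the right, the oxygen is a neutral hydroxyl group, C9 is double-bonded to the carbon bearing it, and the formal positive charge stands on C3, beside its methyl group. The product contains a five-membered ring.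

How high is the climb to the saddle point of this closure? Which number carries the name barrier once electronic energy gives way to other kinds of energy? And what do other levels give on the same structures, and what does a continuum solvent give? Energies are given in electronic energy at ωB97M-V/def2-TZVP//B3LYP-D3(BJ)/def2-SVP in the gas phase, unless something else is named, and a barrier is counted from the reactant at its lowest located minimum. The climb comes out as a 12.7 kcal/mol barrier in electronic energy above the reactant at its lowest located minimum at ωB97M-V/def2-TZVP//B3LYP-D3(BJ)/def2-SVP in the gas phase.

Now the kinds of energy, one at a time, beginning from this bare electronic value. With the zero-point term included, the step shows an 11.7 kcal/mol barrier in electronic energy with zero-point energy above the reactant at its lowest located minimum at ωB97M-V/def2-TZVP//B3LYP-D3(BJ)/def2-SVP in the gas phase. Going from electronic energy to electronic energy with zero-point energy at B3LYP-D3(BJ)/def2-SVP in the gas phase moves the barrier, counted from the reactant at its lowest located minimum, by 1.0 kcal/mol, which counts as about the same. Enthalpy places the saddle point at an 11.3 kcal/mol barrier in enthalpy above the reactant at its lowest located minimum at ωB97M-V/def2-TZVP//B3LYP-D3(BJ)/def2-SVP in the gas phase. Going from electronic energy to enthalpy at B3LYP-D3(BJ)/def2-SVP in the gas phase lowers the barrier, counted from the reactant at its lowest located minimum, by 1.4 kcal/mol. The free energy of activation is the difference in Gibbs free energy between the saddle point and the reactant. For this closure, the calculation arrives at a 12.1 kcal/mol barrier in free energy (harmonic, 1 atm) above the reactant at its lowest located minimum at ωB97M-V/def2-TZVP//B3LYP-D3(BJ)/def2-SVP in the gas phase. Another treatment of the low modes gives a 12.0 kcal/mol barrier in free energy (low modes after Grimme, 1 atm) above the reactant at its lowest located minimum at ωB97M-V/def2-TZVP//B3LYP-D3(BJ)/def2-SVP in the gas phase. A change of standard state gives a 12.1 kcal/mol barrier in free energy (harmonic, 1 M) above the reactant at its lowest located minimum at ωB97M-V/def2-TZVP//B3LYP-D3(BJ)/def2-SVP in the gas phase, and with both changes the step has a 12.0 kcal/mol barrier in free energy (low modes after Grimme, 1 M) above the reactant at its lowest located minimum at ωB97M-V/def2-TZVP//B3LYP-D3(BJ)/def2-SVP in the gas phase. Going from electronic energy to free energy (harmonic, 1 M) at B3LYP-D3(BJ)/def2-SVP in the gas phase moves the barrier, counted from the reactant at its lowest located minimum, by 0.6 kcal/mol, which counts as about the same.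

What do other levels make of the same structures? Keeping the structures of the saddle point and of the minima on both sides as B3LYP-D3(BJ)/def2-SVP gave them, the barrier in electronic energy above the reactant at its lowest located minimum in the gas phase is 12.1 kcal/mol at B3LYP-D3(BJ)/def2-SVP, 12.2 kcal/mol at B3LYP/6-31G(d), 12.0 kcal/mol at B3LYP-D3(BJ)/def2-TZVP, 12.8 kcal/mol at ωB97X-D/def2-TZVP and 12.7 kcal/mol at ωB97M-V/def2-TZVP. Taken one at a time, in electronic energy in the gas phase, the change from B3LYP-D3(BJ)/def2-SVP to B3LYP/6-31G(d)//B3LYP-D3(BJ)/def2-SVP moves the barrier, counted from the reactant at its lowest located minimum, by 0.1 kcal/mol, which counts as about the same. Next, in electronic energy in the gas phase, the change from B3LYP-D3(BJ)/def2-SVP to B3LYP-D3(BJ)/def2-TZVP//B3LYP-D3(BJ)/def2-SVP moves the barrier, counted from the reactant at its lowest located minimum, by 0.1 kcal/mol, which counts as about the same. Then, in electronic energy in the gas phase, the change from B3LYP-D3(BJ)/def2-SVP to ωB97X-D/def2-TZVP//B3LYP-D3(BJ)/def2-SVP moves the barrier, counted from the reactant at its lowest located minimum, by 0.7 kcal/mol, which counts as about the same.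

Two continuum treatments of acetonitrile and two of toluene remain. Going from the gas phase to a conductor-like polarizable continuum model of acetonitrile at B3LYP-D3(BJ)/def2-SVP, in electronic energy, moves the barrier, counted from the reactant at its lowest located minimum, by 0.4 kcal/mol, which counts as about the same, and going from the gas phase to the SMD (solvation model based on density) continuum model of acetonitrile at B3LYP-D3(BJ)/def2-SVP, in electronic energy, lowers the barrier, counted from the reactant at its lowest located minimum, by 1.4 kcal/mol. Going from the gas phase to a conductor-like polarizable continuum model of toluene at B3LYP-D3(BJ)/def2-SVP, in electronic energy, moves the barrier, counted from the reactant at its lowest located minimum, by 0.2 kcal/mol, which counts as about the same, and going from the gas phase to the SMD (solvation model based on density) continuum model of toluene at B3LYP-D3(BJ)/def2-SVP, in electronic energy, lowers the barrier, counted from the reactant at its lowest located minimum, by 1.1 kcal/mol.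

Where does the step lead? The ring closure ends with a -21.4 kcal/mol reaction energy in electronic energy between the minima at the two ends of the path at ωB97M-V/def2-TZVP//B3LYP-D3(BJ)/def2-SVP in the gas phase. The path shows a -21.1 kcal/mol reaction energy in electronic energy between the minima at the two ends of the path at B3LYP-D3(BJ)/def2-SVP in the gas phase.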